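`C[C:9]#[C:5][CH2:6][B:3]1OCCO1.C1CC1[CH:4]=[O:2]`

The boron atom B3 sits in a five-membered ring with two oxygens, and its remaining bond goes to the methylene carbon C6. Next door, C6 is joined to C5, one end of a triple bond, and C9 at the other end carries a methyl group. In the other partner the aldehyde carbon C4 carries a hydrogen and a cyclopropyl ring and is double-bonded to O2. Drawn out with its labels, the reaction is `C[C:9]#[C:5][CH2:6][B:3]1OCCO1.C1CC1[CH:4]=[O:2]>>C[C:9](=[C:5]=[CH2:6])[C@H:4](C1CC1)[O:2][B:3]1OCCO1`.

As drawn, from left to right, this step is a propargylboration of an aldehyde, in which the far end of the triple bond takes the carbonyl carbon over a ring of six.

The ring in question runs through B3, O2, C4, C9, C5 and C6. Two bonds form, C9-C4 and B3-O2, and one breaks, C6-B3. O2-C4 drops to a single bond, and C5-C6 rises to a double bond. In the drawn product B3 is bonded to three oxygens, two in its ring plus O2, and C4 holds four different groups: hydrogen, the cyclopropyl ring, O2 and C9. C9 keeps its methyl group and is now double-bonded to C5, which is double-bonded in turn to the methylene end C6.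

What remains open is where the summit of the path lies, how high it stands, and in what order these bonds move. For the energies, unless the sentence names something else, read every energy as electronic energy at B3LYP-D3(BJ)/def2-SVP in the gas phase and every barrier as measured from the complex of the two partners. For the bonds, bond orders are Wiberg bond orders in the IAO basis.

Take the pairs C9-C4, B3-O2 and C6-B3 and read them along the path: once 26% of the stretch of the path in which the bonds change lies behind, the electronic energy at B3LYP-D3(BJ)/def2-SVP in the gas phase has come to 4.6 kcal/mol above the complex of the two partners; C9-C4 measures 2.86 Å (bond order 0.04), B3-O2 measures 1.76 Å (0.46), C6-B3 measures 1.62 Å (0.86).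

Where does the transition state lie? The transition state comes at 66% of the stretch of the path in which the bonds change. How high is it? The calculation gives a 10.9 kcal/mol barrier in electronic energy above the complex of the two partners at B3LYP-D3(BJ)/def2-SVP in the gas phase. Beside it stands a 13.3 kcal/mol barrier in electronic energy above the complex of the two partners at ωB97M-V/def2-TZVP//B3LYP-D3(BJ)/def2-SVP in the gas phase.

How far have the three bonds come at that point? At the transition state the three forming and breaking bonds stand, on average, at 47% of their change in bond order; under 40% counts as early and over 60% as late, so it is central; the per cent of the stretch measures something else, the place on the way. And B3-O2 against the other two bonds? At the transition state, B3-O2 is further along than C9-C4, and at the transition state, C6-B3 is less advanced than B3-O2.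

Do the bonds change together or one after the other? Along the path B3-O2 changes before C9-C4, and along the path B3-O2 changes before C6-B3. The path runs in one stage.

Now read the same three pairs again: once 75% of the stretch of the path in which the bonds change lies behind, the electronic energy at B3LYP-D3(BJ)/def2-SVP in the gas phase has come to 7.4 kcal/mol above the complex of the two partners; C9-C4 measures 1.89 Å (bond order 0.61), B3-O2 measures 1.45 Å (0.88), C6-B3 measures 1.90 Å (0.44).

From the point at 75% of that stretch the energy has 36.3 kcal/mol yet to fall to the minimum at the product end of the path. The step comes out at a -28.9 kcal/mol reaction energy in electronic energy between the minima at the two ends of the path at B3LYP-D3(BJ)/def2-SVP in the gas phase.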